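`O=C(C(F)(F)F)[C@@H:8]1[CH2:4][C@@H:3]2[CH:1]=[CH:5][C@H:6]1[CH:9]=[CH:7]2>>O=C(C(F)(F)F)[CH:8]=[CH2:4].[cH:3]1[cH:1][cH:5][cH:6][cH:9][cH:7]1`

`C[C@@H:8]1[CH2:4][C@@H:3]2[CH:1]=[CH:5][C@H:6]1[CH:9]=[CH:7]2>>C[CH:8]=[CH2:4].[cH:3]1[cH:1][cH:5][cH:6][cH:9][cH:7]1`

The two reactions drawn here belong to one class: read from left to right, each is a retro-Diels-Alder loss of an alkene from a bicyclooctadiene to an arene.

One change between the two structures: the group on C8 is trifluoroacetyl in the trifluoroacetyl member and methyl in the methyl member, and everything else in the drawing is identical. Frame first, for both members. Each molecule is a bicyclic carbon cage with that group as its one substituent. C3 and C6 are the bridgeheads, and three two-carbon bridges join them: C4-C8, which is saturated, then C1-C5 and C9-C7, each drawn as a double bond. Any two bridges plus the bridgeheads make a six-membered ring. Now the bonds, also the same in both members. C3-C4 breaks and C6-C8 breaks. No bond forms between atoms that were apart. C8-C4 rises to a double bond. Position of the varied group: directly on C8, a reacting atom, one end of the breaking C6-C8 bond and of the new double bond. Products: C3, C1, C5, C6, C9 and C7 stay bonded in their ring and come off as benzene, `c1ccccc1`, in both members. The C8-C4 unit comes off as an alkene carrying the group: trifluoromethyl vinyl ketone, `C=CC(=O)C(F)(F)F`, in the trifluoroacetyl member and propene, `C=CC`, in the methyl member.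

Two barriers that lie 1.0 kcal/mol or less apart count as too close to call; the level B3LYP-D3(BJ)/def2-SVP and the gas phase apply to every barrier here; both kinds of energy rest on the geometries computed at B3LYP-D3(BJ)/def2-SVP, and the harmonic frequencies are computed there too; both members' barriers are counted from the reactant at its lowest located minimum; a free energy here means 298.15 K and an ideal gas at 1 atm for every molecule.

In electronic energy, the trifluoroacetyl member has a barrier of 18.2 kcal/mol and the methyl member one of 28.5 kcal/mol, a gap of 10.3 kcal/mol with the trifluoroacetyl member as the lower.

The barriers in free energy are 16.0 kcal/mol for the trifluoroacetyl member and 25.5 kcal/mol for the methyl member: the two lie 9.5 kcal/mol apart, and the trifluoroacetyl member has the lower barrier.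

Going from electronic energy to free energy, the barrier of the trifluoroacetyl member moves by -2.2 kcal/mol, that of the methyl member by -3.0 kcal/mol; the methyl member's barrier less the trifluoroacetyl member's makes a gap of +10.3 kcal/mol before the change and of +9.5 kcal/mol after, a move of 0.8 kcal/mol.

Across 130 counted pairs of 110 reactions in this class, a barrier's move has a median size of 2.9 kcal/mol, a gap's move one of 0.2 kcal/mol, and eight of ten gaps move by no more than 0.6 kcal/mol; the order that is called in electronic energy, in 61 pairs, stands in free energy in 60, is turned round in none and is too close to call in 1; this pair is one of those counted.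

For a further pair of this class, the gap in electronic energy carries over to free energy as it is, within 0.6 kcal/mol in eight cases of ten; against a gap's 0.2 kcal/mol, a barrier's own median move is 2.9 kcal/mol: twice as much or more; the 0.6 kcal/mol comes from the spread of the gaps' moves and says nothing of the error of the harmonic treatment.

The gap of this pair moves by 0.8 kcal/mol, which lies beyond the 0.6 kcal/mol that covers eight cases of ten; the order of the two holds, with the trifluoroacetyl member the lower in electronic energy as in free energy.

How often such an estimate holds was counted on some computed cases of the class; for further cases it may hold less often.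

With the geometries unchanged, a better level, ωB97M-V/def2-TZVP, gives electronic barriers of 26.8 kcal/mol for the trifluoroacetyl member and 35.5 kcal/mol for the methyl member.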